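The azide `N#CC[N:5]=[N+:2]=[N-:1]` carries a cyanomethyl arm on N5, the substituted end of its chain of three nitrogens, while the terminal N1 bears nothing. The cyano group stands one methylene away from N5. In the alkene `[CH2:4]=[CH:3]B(OC)OC`, C3 bears a boron atom with two methoxy groups, and C4 is a bare methylene end. Joining these two molecules closes a ring of five atoms, made from the three nitrogens and the two alkene carbons. On either route two new bonds form, C3-C4 drops to a single bond and N5-N2 drops to a single bond.

The fork lies in which carbon meets which nitrogen. The path named substituted carbon at terminal nitrogen is `N#CC[N:5]=[N+:2]=[N-:1].COB(OC)[CH:3]=[CH2:4]>>COB(OC)[C@H:3]1[N:1]=[N:2][N:5](CC#N)[CH2:4]1`. Here N5-C4 forms and N1-C3 forms, which gives `COB(OC)[C@@H:3]1[CH2:4][N:5](CC#N)[N:2]=[N:1]1`, and in this ring C4 stands between the boron-bearing carbon and the nitrogen with the cyanomethyl arm. The path named substituted carbon at substituted nitrogen is `N#CC[N:5]=[N+:2]=[N-:1].COB(OC)[CH:3]=[CH2:4]>>COB(OC)[C@H:3]1[N:5](CC#N)[N:2]=[N:1][CH2:4]1`. Here N5-C3 forms and N1-C4 forms, which gives `COB(OC)[C@@H]1CN=NN1CC#N`, and in this ring the boron-bearing carbon and the cyanomethyl arm sit on neighbouring atoms.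

What would one expect from the structures alone? The forecaster reasoned that the cyano group would pull density out of the azide. It reasoned that the empty orbital on boron would make the double bond mildly electron-poor. The forecaster judged that the methoxy groups would blunt this effect and leave the alkene a weak acceptor. The forecaster reasoned that the leading orbital pairing would be the filled azide orbital with the empty alkene orbital. The largest lobes were expected on N5 and on C4, and that contact would leave C3 at N1. The forecaster argued that the other path would bring the boron group up to the nitrogen carrying the cyanomethyl arm. The forecaster reasoned that the cyano group would also strengthen the reverse orbital pairing, and that this would temper the electronic preference. The forecaster expected that the path with the substituted carbon at the terminal nitrogen would have the lower barrier. The forecaster guessed a figure for the gap between the two.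

Energies are given in electronic energy at ωB97M-V/def2-TZVP//B3LYP-D3(BJ)/def2-SVP in the gas phase, unless something else is named, and a barrier is counted from the separated molecules. The blind forecast that the substituted carbon at terminal nitrogen path would have the lower barrier holds: the barrier in electronic energy above the separated molecules at ωB97M-V/def2-TZVP//B3LYP-D3(BJ)/def2-SVP in the gas phase on the substituted carbon at terminal nitrogen path, 14.0 kcal/mol, is lower than that on the substituted carbon at substituted nitrogen path, 15.6 kcal/mol. On the margin between the paths, the blind forecast of 1.5 kcal/mol for the gap by which the substituted carbon at terminal nitrogen path would lie below the other, both barriers taken in electronic energy above the separated molecules at ωB97M-V/def2-TZVP//B3LYP-D3(BJ)/def2-SVP in the gas phase, came out 0.1 kcal/mol too small, which counts as a hit.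

The two transition states can now be followed one at a time. By bond order is meant the Wiberg bond order in the IAO basis, by charge the IAO charge, at B3LYP-D3(BJ)/def2-SVP. Take the path that joins C3 to N1. N5-C4 has covered 34% of the way to its product bond order at the transition state of the substituted carbon at terminal nitrogen path, and N1-C3 has covered 31% of the way to its product bond order. N5-C4 and N1-C3 are about equally far along at the transition state of the substituted carbon at terminal nitrogen path. Now take the path that joins C3 to N5. N5-C3 has covered 30% of the way to its product bond order at the transition state of the substituted carbon at substituted nitrogen path, and N1-C4 has covered 39% of the way to its product bond order.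

Between the two transition states, the barrier in electronic energy above the separated molecules at ωB97M-V/def2-TZVP//B3LYP-D3(BJ)/def2-SVP in the gas phase of the substituted carbon at substituted nitrogen path lies 1.6 kcal/mol above that of the substituted carbon at terminal nitrogen path. The substituted carbon at terminal nitrogen path is favoured over the substituted carbon at substituted nitrogen path, of the paths computed.

What sets the two saddle points apart? On position along the reaction coordinate, the transition state is early in both paths. At the two azide ends that take part in the new bonds, the two paths are about the same in the charge on N5 and the charge on N1, all at the transition state. On the alkene carbons, the path joining C3 to N1 shows -0.20 e on C4 at the transition state of the substituted carbon at terminal nitrogen path and -0.30 e on C3. The path joining C3 to N5 shows -0.23 e on C3 at the transition state of the substituted carbon at substituted nitrogen path and -0.26 e on C4. Turning to the two products, the reaction energy in electronic energy between the separate, relaxed molecules of the two sides at ωB97M-V/def2-TZVP//B3LYP-D3(BJ)/def2-SVP in the gas phase on the substituted carbon at terminal nitrogen path, -33.7 kcal/mol, and that on the substituted carbon at substituted nitrogen path, -33.3 kcal/mol, are about the same. For the method behind the geometries, the barrier in electronic energy above the separated molecules at B3LYP-D3(BJ)/def2-SVP in the gas phase on the substituted carbon at terminal nitrogen path, 7.8 kcal/mol, and that on the substituted carbon at substituted nitrogen path, 7.9 kcal/mol, are about the same.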